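`O=[C:1]=[CH:2]Cl.COC=[C:8]=[O:6]`

Two bonds have to form: C2-C8 and C1-O6. Nothing breaks outright. C2-C1 drops to a single bond. C8-O6 drops to a single bond.

I take the atoms in turn. One ketene is `O=[C:1]=[CH:2]Cl`. C1 is its central carbon and carries the ketene oxygen. C2 is its end carbon and carries chlorine and a hydrogen. The other ketene is `COC=[C:8]=[O:6]`. C8 is its central carbon. O6 is the oxygen on C8. The end carbon of this ketene bears no label. It carries a methoxy group and a hydrogen. In `O=[C:1]=[CH:2]Cl`, C1 carries two double bonds, one to C2 and one to its oxygen. In `COC=[C:8]=[O:6]`, C8 also carries two double bonds, one to O6 and one to the carbon with the methoxy group. So the two ketenes meet through different atoms: one end carbon and one central carbon make C2-C8, and one central carbon and one oxygen make C1-O6.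

As drawn, from left to right, this step is a [2+2] cycloaddition of two ketenes to a 4-alkylidene beta-lactone (the diketene type).

The drawn product is `CO/C=[C:8]1\[C@H:2](Cl)[C:1](=O)[O:6]1`. It holds a four-membered ring. The ring runs from C8 to C2 to C1 to O6 and back to C8. C1 keeps its outer oxygen as a carbonyl group. C2 keeps its chlorine and its hydrogen. C8 keeps its double bond to the carbon with the methoxy group, and that double bond lies outside the ring.

Three things stay open. Where along the path does the transition state lie? How high is the barrier? Do C2-C8 and C1-O6 change together, or one after the other?

I need my conventions before I walk the path. Unless something else is named, an energy here is an electronic energy at B3LYP-D3(BJ)/def2-SVP in the gas phase, and a barrier is counted from the complex of the two partners. Also, the bond orders are of Wiberg's kind, in the IAO basis and the charges are IAO charges.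

I walk from the reactant end. On the climb I look at the two new bonds, C2-C8 and C1-O6, by length and by bond order. At 26% of the stretch of the path in which the bonds change the electronic energy at B3LYP-D3(BJ)/def2-SVP in the gas phase is 17.8 kcal/mol above the complex of the two partners, with C2-C8 at 2.04 Å (bond order 0.31), C1-O6 at 2.39 Å (0.09).

Now the top of the climb. Where is it? The transition state comes at 33% of the stretch of the path in which the bonds change. This step has a barrier in electronic energy above the complex of the two partners at B3LYP-D3(BJ)/def2-SVP in the gas phase that comes to 18.8 kcal/mol. Beside it stands a barrier in electronic energy above the complex of the two partners at ωB97M-V/def2-TZVP//B3LYP-D3(BJ)/def2-SVP in the gas phase that comes to 18.2 kcal/mol. Is that top early or late? Judged by how far the bond changes have come, the transition state is early.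

Which of the two new bonds changes sooner? Along the path C2-C8 changes before C1-O6. Where does each bond stand on the stretch? C2-C8 is half changed at 36% of the stretch of the path in which the bonds change. C1-O6 is half changed at 63% of that stretch. Does the path break into separate stages? Along the path the bonds change in one stage.

I turn to the far side of the barrier. There I check the same two bonds, with the ring atoms C1 and O6 in view. At 74% of the stretch of the path in which the bonds change the electronic energy at B3LYP-D3(BJ)/def2-SVP in the gas phase is 5.9 kcal/mol below the complex of the two partners, with C2-C8 at 1.55 Å (bond order 0.91), C1-O6 at 1.71 Å (0.66). The point at 74% of that stretch is not the path's end: its energy stands 28.4 kcal/mol above the minimum at the product end of the path. The calculation gives a reaction energy in electronic energy between the minima at the two ends of the path at B3LYP-D3(BJ)/def2-SVP in the gas phase that comes to -34.3 kcal/mol.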